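`OC[c:5]1nc[cH:6][n:1][n:2]1.CCOC(=O)C[C:7]#[CH:9]`

Two bonds to make, C5-C7 and C6-C9, and two to break, C5-N2 and N1-C6, in `OC[c:5]1nc[cH:6][n:1][n:2]1.CCOC(=O)C[C:7]#[CH:9]>>CCOC(=O)C[c:7]1[c:5](CO)nc[cH:6][cH:9]1.[N:1]#[N:2]`. The step drawn here, read from left to right, is a Diels-Alder reaction of a triazine or pyridazine with an alkyne in which dinitrogen leaves in the same kinetic step. From the saddle point the path followed at this level leads down to the aromatic ring and dinitrogen and passes the bicyclic adduct's geometry without stopping at a minimum.

The molecule on the left, `OC[c:5]1nc[cH:6][n:1][n:2]1`, is a six-membered ring of three nitrogens and three carbons. Two of those nitrogens are neighbours, N1 and N2. C5 is bonded to N2 and carries a hydroxymethyl group, while C6 is bonded to N1 and carries a hydrogen. C5 and C6 face each other across the ring, and the other way round from C5 to C6 runs through the third nitrogen and an unlabelled ring carbon with its hydrogen.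

Its partner, `[CH:9]#[C:7]CC(=O)OCC`, is the ethyl ester of a terminal alkyne. C9 is the alkyne end and carries a hydrogen. C7 is the inner alkyne carbon and carries a methylene group that links it to the ester group.

On the product side, `CCOC(=O)C[c:7]1[cH:9][cH:6]cn[c:5]1CO` is a pyridine, a six-membered ring with one nitrogen. C7 and C9 stand in the ring where N2 and N1 stood, held by the new bonds C5-C7 and C6-C9. C7-C9, a triple bond in the alkyne, is a ring bond here. The pairing as drawn joins the substituted alkyne carbon C7 to the substituted ring carbon C5, and the hydrogen-bearing C9 to the hydrogen-bearing C6. C5 lies next to the ring nitrogen of the pyridine. The second product, `[N:1]#[N:2]`, is dinitrogen: N1 cut from C6 and N2 cut from C5, with a triple bond between them.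

One set of geometries, optimised at B3LYP-D3(BJ)/def2-SVP, serves both levels; the energies are electronic, in the gas phase; by reaction energy is meant the difference between the separate, relaxed molecules of the two sides. This step's reaction energy is -101.0 kcal/mol at B3LYP-D3(BJ)/def2-SVP and -102.2 kcal/mol at ωB97M-V/def2-TZVP: the reaction energy shifts by -1.2 kcal/mol. In this class, with 296 steps counted, the same change of level shifts the reaction energy by -1.8 kcal/mol in the median, by -2.9 kcal/mol to -1.0 kcal/mol in eight of ten; this step, one of those counted, lies inside that span. Given a further step of the class, its reaction energy at B3LYP-D3(BJ)/def2-SVP less 1.8 kcal/mol stands for the one at ωB97M-V/def2-TZVP, give or take 1.1 kcal/mol (how far that span reaches from its median); it is the shift's spread that the margin measures: how near either level comes to the true value is another matter; the margin, 1.1 kcal/mol, is more than half of the median's 1.8 kcal/mol: the rule tells which way the reaction energy shifts rather than by how much. For this step the rule yields -101.0 kcal/mol less 1.8 kcal/mol, that is -102.8 kcal/mol, where ωB97M-V/def2-TZVP gives -102.2 kcal/mol; the difference, 0.6 kcal/mol, is inside the margin; if the 1.8 kcal/mol is left out, the gap comes to 1.2 kcal/mol.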